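`[BH3-:8][NH3+:3].CC(C)(c1ccco1)[CH:7]=[O:2]>>[BH2:8][NH2:3].CC(C)(c1ccco1)[CH2:7][OH:2]`

`[BH3-:8][NH3+:3].CC(C)(c1ncco1)[CH:7]=[O:2]>>[BH2:8][NH2:3].CC(C)(c1ncco1)[CH2:7][OH:2]`

Taken from left to right as drawn, each of the two reactions is a transfer of two hydrogens from an amine borane to a carbonyl group.

The 2-furyl member and the oxazol-2-yl member differ in one ring atom. The five-membered ring is attached through a carbon that has the ring oxygen as one neighbour; its other ring neighbour is a carbon bearing hydrogen in the 2-furyl member and a nitrogen in the oxazol-2-yl member. On the left-hand side of each reaction stand the amine borane, with H3 on N3 and H8 on B8, and an aldehyde with the carbonyl group C7 and O2. On the right-hand side stand a neutral molecule of B8 and N3, each bearing two hydrogens, and a primary alcohol in which C7 bears the former H8 and O2 bears the former H3. For both members the right-hand side has the new bonds H3-O2 and H8-C7, while H3-N3 and B8-H8 are gone, and C7-O2 drops to a single bond. The formal charges on B8 and N3 are absent on the right-hand side. On both sides of each reaction, the ring stands on the quaternary carbon next to C7, and the atom that differs lies three bonds from C7. The ring belongs to the aldehyde on the left-hand side and to the alcohol on the right-hand side, and B8 and N3 lie in a separate molecule on both sides.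

Lower means further towards the negative; at 1.0 kcal/mol or less apart, two reaction energies are too close to call; reactants and products keep the structures optimised at B3LYP-D3(BJ)/def2-SVP, where their harmonic frequencies are computed as well; one definition serves both members: right-hand side less left-hand side, taken between the separate, relaxed molecules of the two sides; the reaction energies compared come from the single level B3LYP-D3(BJ)/def2-SVP, for the gas phase; each free energy is that of ideal gases at 1 atm and 298.15 K.

In electronic energy, -23.9 kcal/mol is computed as the reaction energy of the 2-furyl member, -27.5 kcal/mol as that of the oxazol-2-yl member; the difference comes to 3.6 kcal/mol, and the lower value belongs to the oxazol-2-yl member.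

In free energy the reaction energy of the 2-furyl member is -21.2 kcal/mol and that of the oxazol-2-yl member -24.3 kcal/mol: the oxazol-2-yl member is lower in reaction energy by 3.1 kcal/mol.

The difference, the oxazol-2-yl member's reaction energy less the 2-furyl member's, is what a formal exchange would cost or give: the oxazol-2-yl member's reaction forwards together with the 2-furyl member's backwards.

From electronic energy to free energy, +2.7 kcal/mol is the shift of the 2-furyl member's reaction energy and +3.2 kcal/mol that of the oxazol-2-yl member's; that takes the difference from -3.6 kcal/mol to -3.1 kcal/mol: a change of 0.5 kcal/mol.

For this class the count runs over 275 pairs, which draw on 255 reactions: one reaction energy shifts by 2.0 kcal/mol and a pair's difference by 0.4 kcal/mol (median sizes); in eight pairs out of ten the difference changes by 0.8 kcal/mol at most; of 200 pairs with a lower member in electronic energy, that member is still the lower in free energy in 186, the other one in none, and the call is too close in 14; this pair was itself counted for the class.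

For a pair of the class that was not counted, the difference in electronic energy is kept as the estimate in free energy, with 0.8 kcal/mol either way covering eight cases out of ten; the lower member stays the lower in 186 of 200 pairs that can be ranked; a difference changes by 0.4 kcal/mol in the median, a reaction energy on its own shifts by 2.0 kcal/mol: at least twice as much; the 0.8 kcal/mol reflects how the differences scatter, not how accurate the harmonic treatment is.

The rule, applied to this pair, misses by 0.5 kcal/mol, within the 0.8 kcal/mol allowed; the oxazol-2-yl member stays the lower member, in electronic energy and in free energy.

How often such an estimate holds was counted on some computed cases of the class; for further cases it may hold less often.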